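Only the drawing can be trusted at the outset: `CO/[CH:1]=[CH:6]/[CH:9]=[CH2:2].COC[CH:7]=[S:4]>>COC[C@@H:7]1[CH2:2][CH:9]=[CH:6][C@H:1](OC)[S:4]1`. Which groups sit on or next to the reacting atoms? A methoxy group sits on C1, and C6 stands next to it in the same chain. C2 is a methylene end and bears no group. In the other molecule a methoxymethyl group sits on C7, which is double-bonded to S4, and S4 itself bears no group.

As drawn, from left to right, this step is a hetero-Diels-Alder reaction of a diene with a thiocarbonyl compound. Partner A is `[CH2:2]=[CH:9]/[CH:6]=[CH:1]/OC`, which bears C1, C2, C6 and C9, and partner B is `COC[CH:7]=[S:4]`, which bears S4 and C7.

What has to change? C2-C7 forms and C1-S4 forms, and these two new bonds close a six-membered ring that holds the sulfur. The product is `COC[C@@H:7]1[CH2:2][CH:9]=[CH:6][C@H:1](OC)[S:4]1`. C7-S4 drops to a single bond, C2-C9 and C6-C1 each drop to a single bond, and C9-C6 rises to a double bond.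

The drawing leaves the real questions open. Do the two new bonds grow at one pace, or does one stay behind? Which partner gives electrons? What does each partner pay to get into shape?

Start with the geometry of the saddle point, where the reacting atoms form a ring of six atoms and the shape, judged by the methoxymethyl group, is endo. The optimised structure has C2-C7 at 2.28 Å and C1-S4 at 2.83 Å at the transition state. Against those distances stand C2-C7 at 1.53 Å at the product end of the path and C1-S4 at 1.85 Å.

Distances alone give no measure of bonding, so bond orders are needed. Bond orders are Wiberg bond orders in the IAO basis and charges are IAO charges, at B3LYP-D3(BJ)/def2-SVP. The saddle point carries a C2-C7 bond order of 0.31 at the transition state and a C1-S4 bond order of 0.16. As for progress, C2-C7 has made 28% of its change in bond order, and C1-S4 has made 14% of its change in bond order. On average the two forming bonds stand at 21% of their change in bond order, and the saddle point is early.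

Which motion carries the system across? The structure has a single imaginary frequency of 258i cm-1. In that mode, C2-C7 makes up 93% of the stretching of the two forming bonds in the imaginary mode, and C1-S4 makes up 7% of the stretching of the two forming bonds in the imaginary mode.

Now the electrons: in which direction do they move? Partner A has given up 0.21 e of charge at the transition state, and partner B has taken up 0.21 e of charge at the transition state. Do the frontier orbitals point the same way? The gap from the HOMO of partner B to the LUMO of partner A at B3LYP-D3(BJ)/def2-SVP, 5.6 eV, is larger than the gap from the HOMO of partner A to the LUMO of partner B at B3LYP-D3(BJ)/def2-SVP, 3.4 eV.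

The question of cost needs energies, and their terms have to be stated. The level is ωB97M-V/def2-TZVP//B3LYP-D3(BJ)/def2-SVP in the gas phase, the energies are given in enthalpy and a barrier is counted from the separated molecules, unless something else is named. What does it take to bend each partner? The electronic distortion energy of partner A at B3LYP-D3(BJ)/def2-SVP in the gas phase, 11.0 kcal/mol, is larger than that of partner B, 5.4 kcal/mol. And what do the bent partners get back from each other? The calculation puts this at an electronic interaction energy of -17.7 kcal/mol between the two distorted partners at the transition state at B3LYP-D3(BJ)/def2-SVP in the gas phase.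

How high is the climb, then? The step has a 6.0 kcal/mol barrier at ωB97M-V/def2-TZVP//B3LYP-D3(BJ)/def2-SVP in the gas phase, in enthalpy, above the separated molecules. Where does it end? The ring closes with a -40.1 kcal/mol reaction energy at ωB97M-V/def2-TZVP//B3LYP-D3(BJ)/def2-SVP in the gas phase, in enthalpy, between the separate, relaxed molecules of the two sides.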